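`Fc1ccccc1[C:3]#[N+:4][S-:6].CS[C:7]#[C:8]C`

What does the group on C3 do to the barrier of this ring closure, and what else changes from member to member?

Begin with the structures, taking the 2-fluorophenyl member as drawn: `Fc1ccccc1[C:3]#[N+:4][S-:6].CS[C:7]#[C:8]C>>CS[c:7]1[c:3](-c2ccccc2F)[n:4][s:6][c:8]1C`. C3 bears the aryl ring and is triply bonded to N4, and N4 is joined to S6, which carries the formal negative charge. On the alkyne `C[C:8]#[C:7]SC`, C7 bears the methylthio group and C8 bears the methyl group. This alkyne is the same in all four members. Two bonds form in the same step, C3-C7 and S6-C8. The product holds a five-membered ring with one nitrogen and one sulfur in it.

What varies is the aryl group on C3. In the 2-fluorophenyl member, one fluorine sits on the ring carbon next to the carbon bonded to C3. The pentafluorophenyl member, `Fc1c(F)c(F)c([C:3]#[N+:4][S-:6])c(F)c1F`, has fluorine on all five free ring positions, among them both positions next to that carbon. The 4-chlorophenyl member, `[S-:6][N+:4]#[C:3]c1ccc(Cl)cc1`, has a chlorine at the ring position opposite that carbon, and the phenyl member, `[S-:6][N+:4]#[C:3]c1ccccc1`, carries hydrogen alone on its ring. Two members thus have fluorine beside the bond to C3, and two have hydrogen there.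

From the structures alone, what should happen? The forecaster reasoned that the methylthio group would make the alkyne electron-rich. The forecaster argued that electron-withdrawing groups on the aryl ring should therefore lower the barrier. The forecaster expected that the pentafluorophenyl member would have the lowest barrier, with five fluorines pulling density out of the dipole. The forecaster expected that the 4-chlorophenyl member would come next with its moderate pull. The forecaster judged that the fluorine of the 2-fluorophenyl member would sit near C7 and would cancel part of its gain. That member should then stand slightly above the 4-chlorophenyl member and still below the phenyl member. The forecaster reasoned that the phenyl member would have the highest barrier with no withdrawing group at all.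

How high are the barriers, then? Energies are given in electronic energy at ωB97M-V/def2-TZVP//B3LYP-D3(BJ)/def2-SVP in the gas phase and a barrier is counted from the separated molecules, unless something else is named. Concerning the four barriers, the blind forecast that the barriers would rise in the order the pentafluorophenyl member, the 4-chlorophenyl member, the 2-fluorophenyl member and the phenyl member holds as far as the calculation tells them apart: in rising order of the barrier in electronic energy above the separated molecules at ωB97M-V/def2-TZVP//B3LYP-D3(BJ)/def2-SVP in the gas phase: the pentafluorophenyl member, 9.1 kcal/mol; the 2-fluorophenyl member, 10.9 kcal/mol, and the 4-chlorophenyl member, 11.0 kcal/mol, and the phenyl member, 11.5 kcal/mol, about the same. Across the series the calculation finds a range of 2.4 kcal/mol between the lowest and the highest value of the barrier in electronic energy above the separated molecules at ωB97M-V/def2-TZVP//B3LYP-D3(BJ)/def2-SVP in the gas phase in the series.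

What does each ring closure give in energy from reactants to product? The reaction drawn at the start comes with a reaction energy of -85.1 kcal/mol in electronic energy between the separate, relaxed molecules of the two sides at ωB97M-V/def2-TZVP//B3LYP-D3(BJ)/def2-SVP in the gas phase for the 2-fluorophenyl member. The five-fluorine ring closes with a reaction energy of -88.9 kcal/mol in electronic energy between the separate, relaxed molecules of the two sides at ωB97M-V/def2-TZVP//B3LYP-D3(BJ)/def2-SVP in the gas phase for the pentafluorophenyl member. The chlorine-bearing structure has a reaction energy of -85.0 kcal/mol in electronic energy between the separate, relaxed molecules of the two sides at ωB97M-V/def2-TZVP//B3LYP-D3(BJ)/def2-SVP in the gas phase for the 4-chlorophenyl member. Finally there is a reaction energy of -84.0 kcal/mol in electronic energy between the separate, relaxed molecules of the two sides at ωB97M-V/def2-TZVP//B3LYP-D3(BJ)/def2-SVP in the gas phase for the phenyl member.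

Now to the saddle point itself. The bond orders are of Wiberg's kind, in the IAO basis, at B3LYP-D3(BJ)/def2-SVP. The transition state is early in all four members. Distances come next: the optimised structures have C3-C7 at 2.34 Å and S6-C8 at 2.68 Å at the transition state of the 2-fluorophenyl member, and C3-C7 at 2.34 Å and S6-C8 at 2.71 Å at the transition state of the pentafluorophenyl member. The remaining two have C3-C7 at 2.36 Å and S6-C8 at 2.67 Å at the transition state of the 4-chlorophenyl member, and C3-C7 at 2.36 Å and S6-C8 at 2.67 Å at the transition state of the phenyl member.

Bond orders tell how far each new bond has come. C3-C7 has made 18% of its change in bond order at the transition state of the 2-fluorophenyl member, and S6-C8 has made 20% of its change in bond order. S6-C8 and C3-C7 are about equally far along at the transition state of the 2-fluorophenyl member. C3-C7 has made 18% of its change in bond order at the transition state of the pentafluorophenyl member, and S6-C8 has made 19% of its change in bond order. S6-C8 and C3-C7 are about equally far along at the transition state of the pentafluorophenyl member. At the transition state of the 4-chlorophenyl member, S6-C8 and C3-C7 are about equally far along, and S6-C8 and C3-C7 are about equally far along at the transition state of the phenyl member.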